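The bonds to be made and broken can be read off the labels in `Cl[C:8]1=[CH:6]CC[CH:9]=[CH:2]1.O=C[CH:7]=[CH2:3]>>O=C[C@H:7]1[C@H:6]2CC[C@H:9]([CH:2]=[C:8]2Cl)[CH2:3]1`. The step drawn here, read from left to right, is a Diels-Alder reaction.

The left-hand molecule is a six-membered carbon ring with two double bonds, C6-C8 and C2-C9, joined through the single bond C8-C2. The other two ring atoms are methylene groups that link C6 to C9 the other way round the ring, and they take no part in the bond changes. Chlorine sits on C8, an inner carbon of the diene. C2, the other inner carbon, carries one hydrogen, and so do C6 and C9, the two ends of the diene. The partner is acrolein, and C7-C3 is its carbon-carbon double bond. C7 carries one hydrogen and the aldehyde group, while C3 is the methylene end.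

Two new bonds form: C6-C7 and C9-C3. C6 is thus tied to the carbon with the aldehyde group, and C9 to the methylene end. C6-C8, C2-C9 and C7-C3 each drop to a single bond, and C8-C2 rises to a double bond. The reacting atoms C6, C8, C2, C9, C3 and C7 form a ring of six atoms at the saddle point, and that transition state is exo, with the aldehyde's carbonyl group s-cis to C7-C3. In the product, C6 and C9 are bridgeheads linked by three two-carbon bridges: the old methylene pair, C7-C3 with the aldehyde group on C7, and the double bond C8-C2 with chlorine on C8.

On geometries from B3LYP-D3(BJ)/def2-SVP throughout: electronic energies in the gas phase, with barriers from the separated molecules. Between B3LYP/def2-SVP and B3LYP-D3(BJ)/def2-SVP this step's barrier moves by -10.8 kcal/mol: from 20.8 kcal/mol to 10.0 kcal/mol. In its class, 3,831 steps computed alike, the same change comes to -10.5 kcal/mol in the median and to between -12.3 kcal/mol and -9.0 kcal/mol in eight of ten: this step lies inside that span. For a next step of this class computed alike: add the class's median to the barrier at B3LYP/def2-SVP and allow for 1.8 kcal/mol: so near the sum came to the barrier at B3LYP-D3(BJ)/def2-SVP in eight of ten or more of these steps. On this step itself 20.8 kcal/mol with the median added gives 10.3 kcal/mol, 0.3 kcal/mol from the 10.0 kcal/mol at B3LYP-D3(BJ)/def2-SVP: within that allowance. This step's barrier is better taken from ωB97M-V/def2-TZVP, which on the same geometries gives 18.3 kcal/mol.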